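`C[C@@H:1]1[CH2:9][C:3](CC#N)=[N:6]1>>C/[CH:1]=[N:6]/[C:3](CC#N)=[CH2:9]`

`C[C@H:1]1[CH2:9][C:3](C(F)F)=[N:6]1>>C/[CH:1]=[N:6]/[C:3](C(F)F)=[CH2:9]`

Taken from left to right as drawn, the one reaction is a four-electron ring opening of a 1-azetine and so is the other.

In both the cyanomethyl member and the difluoromethyl member, the left-hand side is a four-membered ring of three carbons and one nitrogen, with a methyl group on the saturated ring carbon next to the nitrogen. Round the ring by label: C1 carries that methyl, C9 is the ring methylene, C3 is the carbon double-bonded to N6, and N6 is bonded back to C1. The right-hand side, in both cases, is an open chain with the ring gone. C9-C1 breaks, and no bond forms between atoms not already joined. C9-C3 rises to a double bond, N6-C1 rises to a double bond, and C3-N6 drops to a single bond. The one changed group is on C3: cyanomethyl in the cyanomethyl member, difluoromethyl in the difluoromethyl member. It stays attached to C3 on both sides, directly on an atom whose bonds change.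

Two reaction energies within 1.0 kcal/mol of each other are too close to call; otherwise the more negative one is named as the lower; the four numbers rest on the structures optimised at B3LYP-D3(BJ)/def2-SVP; what is compared throughout is the electronic reaction energy in the gas phase; one definition serves both members: right-hand side less left-hand side, taken between the reactant and the product, each at its lowest located minimum.

Taken at B3LYP-D3(BJ)/def2-SVP, the reaction energy is -7.5 kcal/mol in the cyanomethyl member's case and -8.7 kcal/mol in the difluoromethyl member's, so that the difluoromethyl member lies 1.2 kcal/mol lower.

At ωB97M-V/def2-TZVP the reaction energy of the cyanomethyl member is -3.7 kcal/mol and that of the difluoromethyl member -4.6 kcal/mol; neither is named as the lower, since 0.9 kcal/mol is too close to call.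

The difference, the difluoromethyl member's reaction energy less the cyanomethyl member's, is itself a reaction energy: that of a formal exchange, the difluoromethyl member's reaction run forwards and the cyanomethyl member's run backwards.

The shifts from B3LYP-D3(BJ)/def2-SVP to ωB97M-V/def2-TZVP are +3.8 kcal/mol (the cyanomethyl member) and +4.1 kcal/mol (the difluoromethyl member); the difference between the two changes by 0.3 kcal/mol, from -1.2 kcal/mol to -0.9 kcal/mol.

The count for this class covers 399 pairs built from 336 reactions: the median shift of a reaction energy is 5.2 kcal/mol in size, the median change of a difference 0.8 kcal/mol; eight in ten differences change by 1.6 kcal/mol or less; a lower member is named at B3LYP-D3(BJ)/def2-SVP in 308 pairs; at ωB97M-V/def2-TZVP that member stays lower in 261, gives way in none, and the call is too close in 47; this pair is part of that count.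

If the pair is a new one of this class, the difference at B3LYP-D3(BJ)/def2-SVP is kept as the estimate at ωB97M-V/def2-TZVP, with 1.6 kcal/mol either way covering eight cases out of ten; of the 308 ranked pairs the ranking survives in 261; one reaction energy alone shifts by 5.2 kcal/mol in the median, at least double the 0.8 kcal/mol of a difference; agreement between the two settings is counted; the accuracy of either level is a separate matter.

The rule, applied to this pair, misses by 0.3 kcal/mol, within the 1.6 kcal/mol allowed; the ranking that can be given at B3LYP-D3(BJ)/def2-SVP, with the difluoromethyl member lower, is too close to call at ωB97M-V/def2-TZVP.

How often such an estimate holds was counted on some computed cases of the class; for further cases it may hold less often.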